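`N#CC[N:5]=[N+:2]=[N-:3].N#C[C:1](C#N)=[CH2:4]>>N#CC[N:5]1[N:2]=[N:3][C:1](C#N)(C#N)[CH2:4]1`

`C[Si](C)(C)[N:5]=[N+:2]=[N-:3].N#C[C:1](C#N)=[CH2:4]>>C[Si](C)(C)[N:5]1[N:2]=[N:3][C:1](C#N)(C#N)[CH2:4]1`

The two reactions shown share their class: either one, taken from left to right as drawn, is a 1,3-dipolar cycloaddition of an azide to an alkene.

One group separates the two reactions: the substituent on N5, a cyanomethyl group in the cyanomethyl member and a trimethylsilyl group in the trimethylsilyl member. The left-hand side of each member holds two molecules. One is the azide, a chain of the nitrogen atoms N5, N2 and N3, with a formal positive charge on N2 and a formal negative charge on N3. The other is the alkene, whose double bond joins C1, which bears two cyano groups, to the methylene end C4. The right-hand side holds one molecule, a five-membered ring of N5, N2, N3, C1 and C4. Two bonds stand there that the left-hand side does not have: N5-C4 and N3-C1. N5-N2 drops to a single bond, C4-C1 drops to a single bond, and the formal charges on N2 and N3 are gone. On both sides the varied group stands directly on N5, an atom whose bonds change. Its methylene carbon is the atom bonded to N5 in the cyanomethyl member, and its silicon atom in the trimethylsilyl member.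

Lower means more negative or less positive, and a lower member is named only where the two differ by more than 1.0 kcal/mol; the structures of reactants and products were optimised once, in the gas phase, and both media use them; either member's reaction energy is a difference between the separate, relaxed molecules of the two sides: right-hand side less left-hand side; the four reaction energies are electronic energies, computed at B3LYP-D3(BJ)/def2-SVP. In the gas phase the reaction energy of the cyanomethyl member is -18.2 kcal/mol and that of the trimethylsilyl member -12.3 kcal/mol: a difference of 5.9 kcal/mol, and the cyanomethyl member lies lower. Taken in a conductor-like polarizable continuum model of acetonitrile, the reaction energy is -18.3 kcal/mol in the cyanomethyl member's case and -12.5 kcal/mol in the trimethylsilyl member's; the difference comes to 5.8 kcal/mol, and the lower value belongs to the cyanomethyl member. On paper, the trimethylsilyl member's reaction forwards and the cyanomethyl member's backwards add up to an exchange, whose energy is the trimethylsilyl member's reaction energy less the cyanomethyl member's. The shifts from the gas phase to the conductor-like model of acetonitrile are -0.1 kcal/mol (the cyanomethyl member) and -0.2 kcal/mol (the trimethylsilyl member): the difference goes from +5.9 kcal/mol to +5.8 kcal/mol, a change of 0.1 kcal/mol. Within the class (837 counted pairs from 758 reactions), one reaction energy shifts by 1.0 kcal/mol and a pair's difference by 0.5 kcal/mol (median sizes); in eight pairs out of ten the difference changes by 1.3 kcal/mol at most; of 574 pairs with a lower member in the gas phase, that member is still the lower in the conductor-like model of acetonitrile in 505, the other one in 8, and the call is too close in 61; the pairs counted for the class include this pair. For one more pair from the class, estimate the difference in the conductor-like model of acetonitrile by the one in the gas phase; eight times out of ten the two lie within 1.3 kcal/mol; the lower member stays the lower in 505 of 574 pairs that can be ranked; one reaction energy alone shifts by 1.0 kcal/mol in the median, at least double the 0.5 kcal/mol of a difference; the counts compare one setting with the other and give no verdict on the continuum model. In this pair the difference changes by 0.1 kcal/mol, within the rule's 1.3 kcal/mol; the cyanomethyl member stays the lower member, in the gas phase and in the conductor-like model of acetonitrile.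

How often such an estimate holds was counted on some computed cases of the class; for further cases it may hold less often.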